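What could the forecaster see, and what was hidden from it? It saw the two drawn structures, `C[C:3](C)=[N:2][CH2:8]N` and `C[C-](C)NC=[NH2+]`, the list of bonds that change, and the level and medium of the calculation. It saw no energy, no distance and no bond order. Everything else had to be reasoned out from the drawing.

What does the drawing say by itself? H8 sits on C8, and C8 is bonded to N2. In the step C8-H8 breaks and N2-H8 forms, so the hydrogen moves between two neighbouring atoms, and the reacting atoms C8, H8 and N2 make a ring of three. In the product C3 is drawn with a negative formal charge and the terminal nitrogen with a positive one.

What had to be guessed first was the height of the barrier. The forecaster reasoned that a hydrogen bridging two directly bonded atoms would have poor orbital overlap in a three-centre arrangement. It expected the charge-separated product to sit well above the neutral reactant, and mistakenly saw nothing to spread the negative charge on C3; the product is an azomethine ylide, in which resonance shares that charge with C8. The forecaster thought that the amino group on C8 could help somewhat through its lone pair, and that the methyl groups on C3 would give no help. From these points it guessed a high barrier.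

The next question was where on the path the transition state would lie. The forecaster argued that a costly product should pull the transition state toward the product side. It therefore expected the bond from carbon to hydrogen to be stretched a good deal, and it expected the bond from nitrogen to hydrogen to be somewhat beyond its final length.

Now to what the calculation gives, beginning with geometry. How long are the two bonds where they are whole? The calculation gives C8-H8 at 1.11 Å at the reactant end of the path, and N2-H8 at 1.02 Å at the product end of the path. At the saddle point it finds 1.20 Å for N2-H8 and 1.46 Å for C8-H8 at the transition state. Is there any pause on the way? On that point, the path has a single stage.

Distances alone do not tell how much bonding is left, and for that a convention is needed: by bond order is meant the Wiberg bond order in the IAO basis, by charge the IAO charge, at B3LYP-D3(BJ)/def2-SVP. The calculation then gives a bond order of 0.50 for N2-H8 at the transition state and a bond order of 0.34 for C8-H8. The neighbouring bond is also affected, with a bond order of 1.50 for C3-N2. Averaged over the hydrogen's two bonds, the two forming and breaking bonds have made 60% of their change in bond order on average. Does the moving hydrogen carry charge? The calculation gives 0.14 e on H8 at the reactant end of the path and 0.23 e on H8 at the transition state.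

How high is the climb? A convention comes first here too: barriers are counted from the minimum at the reactant end of the path; unless something else is named they are given in electronic energy, in the gas phase, at ωB97M-V/def2-TZVP//B3LYP-D3(BJ)/def2-SVP. The calculation gives a barrier of 69.7 kcal/mol in electronic energy above the minimum at the reactant end of the path at ωB97M-V/def2-TZVP//B3LYP-D3(BJ)/def2-SVP in the gas phase. For the far end of the path it gives a reaction energy of 36.2 kcal/mol in electronic energy between the minima at the two ends of the path at ωB97M-V/def2-TZVP//B3LYP-D3(BJ)/def2-SVP in the gas phase.

What became of each guess? On the energy, the blind forecast of 62.0 kcal/mol for the barrier in electronic energy above the minimum at the reactant end of the path at ωB97M-V/def2-TZVP//B3LYP-D3(BJ)/def2-SVP in the gas phase came out 7.7 kcal/mol too low. On the forming bond, the blind forecast of 1.22 Å for N2-H8 at the transition state came out 0.02 Å too long, which counts as a hit. On the breaking bond, the forecast of 1.48 Å for C8-H8 came out 0.02 Å too long, which counts as a hit. On the place of the saddle point along the path, the blind forecast that the transition state would be late holds: this is a late transition state.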